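Which groups sit on or next to the reacting atoms of `C/[CH:1]=[N+:8](/C)[O-:4].C/[N:6]=[CH:2]/CC(F)F>>C[C@H:1]1[N:8](C)[O:4][C@H:2](CC(F)F)[N:6]1C`?

The step drawn here, read from left to right, is a 1,3-dipolar cycloaddition of a nitrone to an imine.

The nitrone has a hydrogen and a methyl group on C1, and a second methyl group on N8, which carries the formal positive charge. O4, bonded to N8, carries the formal negative charge. The imine has a methyl group on N6. Its C2 bears a hydrogen and a methylene carbon, and that methylene carbon bears the difluoromethyl group.

Which bonds change between these atoms? Two bonds form, C1-N6 and O4-C2. The C1-N8 double bond drops to a single bond, and the N6-C2 double bond drops to a single bond.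

What is new in the product? The structure `C[C@H:1]1[N:8](C)[O:4][C@H:2](CC(F)F)[N:6]1C` holds a five-membered ring of C1, N8, O4, C2 and N6. N8 and O4 are neutral in it, and C1 and C2 are drawn as stereocentres.

The geometries come from B3LYP-D3(BJ)/def2-SVP; the barriers, electronic energies in the gas phase, count from the separated molecules.

The barrier of this step: 23.5 kcal/mol at B3LYP/def2-SVP; 14.0 kcal/mol at B3LYP-D3(BJ)/def2-SVP; the move, -9.5 kcal/mol.

The class's own record, 64 steps computed alike: a median move of -8.2 kcal/mol, eight of ten from -9.4 kcal/mol to -6.8 kcal/mol: this step lies under the lower end of that span.

What to allow for on a next step of this class computed alike: 1.4 kcal/mol around the barrier at B3LYP/def2-SVP with the class's median added, as in eight of ten or more of these steps.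

This step's own barriers, 23.5 kcal/mol at B3LYP/def2-SVP and 14.0 kcal/mol at B3LYP-D3(BJ)/def2-SVP, differ by 9.5 kcal/mol; once the median is added the distance is 1.3 kcal/mol (the sum: 15.3 kcal/mol): within the allowance; the allowance is the longer of the span's two sides from the median, so a step beyond the end nearer the median can still lie within the allowance.

This step is one of the 64 steps counted.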